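The bonds to be made and broken can be read from the labels of `C[SiH2:9][CH2:8][C@@H:5](c1c(F)c(F)c(F)c(F)c1F)[F:2]>>C[SiH2:9][F:2].Fc1c(F)c(F)c([CH:5]=[CH2:8])c(F)c1F`. Si9-F2 forms, Si9-C8 breaks and C5-F2 breaks. C8-C5 rises to a double bond. On the left, Si9 carries a methyl group and two hydrogens and is bonded to the methylene carbon C8; C8 is bonded to C5, and C5 bears F2, one hydrogen and a pentafluorophenyl ring. On the right, Si9 and F2 stand in one molecule, `C[SiH2:9][F:2]`, and C8 and C5 in the other, `[CH2:8]=[CH:5]c1c(F)c(F)c(F)c(F)c1F`. F2 is the atom that changes partner: it is bonded to C5 on the left and to Si9 on the right.

The step drawn here, read from left to right, is a four-centre beta-elimination of a 2-substituted ethylsilane.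

On which structures do the energies stand? The saddle point and the minima on both sides were optimised at B3LYP-D3(BJ)/def2-SVP, and each of the other levels below is a single-point calculation on those structures.

How high is the saddle point between the two sides? Here the level is B3LYP-D3(BJ)/def2-SVP in the gas phase, energies are told in electronic energy and a barrier is measured from the reactant at its lowest located minimum, save where something else is named. The calculation finds a 33.7 kcal/mol barrier above the reactant at its lowest located minimum, in electronic energy at B3LYP-D3(BJ)/def2-SVP in the gas phase for this step.

Three other levels remain open on the same structures. What does each say of this barrier, what does each say of the energy between the two sides, and by how much does each barrier differ from the one at the geometry's own level?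

Take the barrier, and begin with a change of basis set alone. That single point yields a 30.8 kcal/mol barrier above the reactant at its lowest located minimum, in electronic energy at B3LYP-D3(BJ)/def2-TZVP//B3LYP-D3(BJ)/def2-SVP in the gas phase. What comes of a change of functional on the original basis set? That calculation returns a 36.0 kcal/mol barrier above the reactant at its lowest located minimum, in electronic energy at PBE0-D3(BJ)/def2-SVP//B3LYP-D3(BJ)/def2-SVP in the gas phase. The remaining level changes both functional and basis set. Its single point arrives at a 35.6 kcal/mol barrier above the reactant at its lowest located minimum, in electronic energy at ωB97X-D/def2-TZVP//B3LYP-D3(BJ)/def2-SVP in the gas phase.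

Now the reaction energies, for one molecule on the left and two on the right. The geometry's own level gives a -11.9 kcal/mol reaction energy between the separate, relaxed molecules of the two sides, in electronic energy at B3LYP-D3(BJ)/def2-SVP in the gas phase. The change of basis set brings a -20.6 kcal/mol reaction energy between the separate, relaxed molecules of the two sides, in electronic energy at B3LYP-D3(BJ)/def2-TZVP//B3LYP-D3(BJ)/def2-SVP in the gas phase. The change of functional comes to a -6.6 kcal/mol reaction energy between the separate, relaxed molecules of the two sides, in electronic energy at PBE0-D3(BJ)/def2-SVP//B3LYP-D3(BJ)/def2-SVP in the gas phase. The remaining level arrives at a -16.2 kcal/mol reaction energy between the separate, relaxed molecules of the two sides, in electronic energy at ωB97X-D/def2-TZVP//B3LYP-D3(BJ)/def2-SVP in the gas phase.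

What separates each barrier from the one at the geometry's own level? Taking the levels in the same order, from B3LYP-D3(BJ)/def2-SVP to B3LYP-D3(BJ)/def2-TZVP//B3LYP-D3(BJ)/def2-SVP the barrier, counted from the reactant at its lowest located minimum, falls by 2.9 kcal/mol; both barriers are in electronic energy in the gas phase. For the next one, from B3LYP-D3(BJ)/def2-SVP to PBE0-D3(BJ)/def2-SVP//B3LYP-D3(BJ)/def2-SVP the barrier, counted from the reactant at its lowest located minimum, rises by 2.3 kcal/mol; both barriers are in electronic energy in the gas phase. For the remaining one, from B3LYP-D3(BJ)/def2-SVP to ωB97X-D/def2-TZVP//B3LYP-D3(BJ)/def2-SVP the barrier, counted from the reactant at its lowest located minimum, rises by 1.9 kcal/mol; both barriers are in electronic energy in the gas phase.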